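Notes to self on this one. The forecaster had the structures, the bonds that change, the level, the medium and the question in front of it; it had no number from the calculation, so every length and energy below was still unknown when it wrote.

Here is the step as drawn: `CN=[C:4]=[N:8]C1CCC1.C[C:1](=[O:9])[OH:6]>>C/N=[C:4](/[NH:8]C1CCC1)[O:9][C:1](C)=[O:6]`.

The step drawn here, read from left to right, is an addition of a carboxylic acid to a carbodiimide over a ring of six, giving the O-acylisourea.

Partner A is `CN=[C:4]=[N:8]C1CCC1`, which bears C4 and N8, and partner B is `C[C:1](=[O:9])[OH:6]`, which bears C1, H6, O6 and O9.

Reading the drawing: C4 is the central carbon of partner A, with a double bond to N8 and a double bond to the nitrogen that carries the methyl group. N8 carries the ring of four carbons. In partner B, C1 carries a methyl group, a double bond to O9 and a single bond to O6, and O6 carries H6. In the product the former H6 is bonded to N8 and O9 is bonded to C4. So N8-H6 forms, C4-O9 forms and O6-H6 breaks. Alongside these, N8-C4 drops to a single bond, O9-C1 drops to a single bond and C1-O6 rises to a double bond. The nitrogen with the methyl group keeps its double bond to C4.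

The forecaster pictured one concerted addition across a single carbon-nitrogen double bond of partner A. It reasoned that O9 would attack C4 and that H6 would leave O6 for N8. The forecaster argued that the two oxygens of one delocalized group would make these events reinforce each other. It expected the ring of six atoms to let the heavy atoms and the proton move together. It expected H6 to be clearly stretched from O6 at the transition state and not yet settled on N8. It expected C4-O9 to be still long there because C4 would need to bend out of linearity. The forecaster concluded that the transition state would be central. It guessed one figure for the barrier above the complex, with one length each for C4-O9 and O6-H6.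

Now the calculation. The saddle point has a single imaginary frequency of 455i cm-1, and the path runs in one stage. Energies are given in electronic energy at M06-2X/def2-TZVP//B3LYP-D3(BJ)/def2-SVP in the gas phase, unless something else is named, and a barrier is counted from the complex of the two partners. The barrier in electronic energy above the complex of the two partners in the gas phase, always with the saddle point and the minima on both sides as optimised at B3LYP-D3(BJ)/def2-SVP, comes to 15.5 kcal/mol at B3LYP-D3(BJ)/def2-SVP, 16.2 kcal/mol at B3LYP-D3(BJ)/def2-TZVP, 14.4 kcal/mol at PBE0-D3(BJ)/def2-SVP, 17.6 kcal/mol at ωB97X-D/def2-TZVP and 18.2 kcal/mol at M06-2X/def2-TZVP. The blind forecast of 20.0 kcal/mol for the barrier in electronic energy above the complex of the two partners at M06-2X/def2-TZVP//B3LYP-D3(BJ)/def2-SVP in the gas phase was 1.8 kcal/mol too high, which counts as a hit. For the step from end to end the calculation has a reaction energy in electronic energy between the minima at the two ends of the path at M06-2X/def2-TZVP//B3LYP-D3(BJ)/def2-SVP in the gas phase that comes to -7.2 kcal/mol.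

What does it cost to bend the partners into the saddle-point shape? The electronic distortion energy of partner A at B3LYP-D3(BJ)/def2-SVP in the gas phase, 13.8 kcal/mol, is smaller than that of partner B, 42.9 kcal/mol. Set against those two costs is an electronic interaction energy of -56.4 kcal/mol between the two distorted partners at the transition state at B3LYP-D3(BJ)/def2-SVP in the gas phase. On the orbital side, the gap from the HOMO of partner A to the LUMO of partner B at B3LYP-D3(BJ)/def2-SVP, 6.8 eV, is smaller than the gap from the HOMO of partner B to the LUMO of partner A at B3LYP-D3(BJ)/def2-SVP, 8.4 eV.

The charges are IAO charges and the bond orders are of Wiberg's kind, in the IAO basis, at B3LYP-D3(BJ)/def2-SVP. Now the geometry, bond by bond. For the new carbon-oxygen contact the product end has a C4-O9 distance of 1.41 Å at the product end of the path, and the saddle point has a C4-O9 distance of 2.09 Å at the transition state. The forecast of 1.85 Å for C4-O9 was 0.24 Å too short. The bond that breaks starts from an O6-H6 distance of 1.00 Å at the reactant end of the path and stands at an O6-H6 distance of 1.36 Å at the transition state in the optimised saddle-point structure. The forecast of 1.15 Å for O6-H6 was 0.21 Å too short. On the receiving side H6 has an N8-H6 distance of 1.15 Å, and the product end has an N8-H6 distance of 1.02 Å at the product end of the path.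

How far has each bond come? The saddle point carries an N8-H6 bond order of 0.57 at the transition state, an O6-H6 bond order of 0.30 and a C4-O9 bond order of 0.23. For the timing, along the path O6-H6 and N8-H6 change together, and along the path O6-H6 changes before C4-O9. Counted as progress, N8-H6 has made 61% of its change in bond order at the transition state, O6-H6 has made 62% of its change in bond order and C4-O9 has made 25% of its change in bond order. The proton transfer thus runs ahead of C4-O9 formation, against the forecaster's guess that the heavy atoms and the proton would move together. The saddle point also has a synchronicity of 0.75 at the transition state. The three forming and breaking bonds have made 50% of their change in bond order on average at the transition state. The blind forecast that the transition state would be central holds: the saddle point is central.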